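Bonds first, reading `CC(C)[C:9]([C-:2](C(F)(F)F)[N+:1](C)=[CH2:5])=[O:6]>>CC(C)[C:9]1=[C:2](C(F)(F)F)[N:1](C)[CH2:5][O:6]1`: C5-O6 forms, and that is the one bond drawn as new. No bond is drawn as breaking outright. N1-C5 drops to a single bond, C9-O6 drops to a single bond, and C2-C9 rises to a double bond. On the left, N1 carries the plus charge and C2 the minus charge. N1 also holds a methyl group and the methylene end C5, C2 holds the trifluoromethyl group, and C9 holds the isopropyl group and the oxygen O6. Both formal charges are gone on the right. The product `CC(C)[C:9]1=[C:2](C(F)(F)F)[N:1](C)[CH2:5][O:6]1` holds a five-membered ring. Walking round it: O6, C5, N1, C2, C9, back to O6.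

The step drawn here, read from left to right, is a ring closure of an acyl azomethine ylide to a 4-oxazoline.

What do I need to pin down? How high is the barrier for this closure? What becomes of that number when the level of theory changes on the same structures? What becomes of it when the gas phase gives way to a solvent model? And where does the step end up in energy? This saddle point can carry several correct barrier numbers, and each one needs its conditions attached.

To keep them straight, energies are given in electronic energy at ωB97M-V/def2-TZVP//B3LYP-D3(BJ)/def2-SVP in the gas phase and a barrier is counted from the reactant at its lowest located minimum, unless something else is named. On that footing the closure has a barrier of 1.4 kcal/mol at ωB97M-V/def2-TZVP//B3LYP-D3(BJ)/def2-SVP in the gas phase, in electronic energy, above the reactant at its lowest located minimum.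

Now hold the structures fixed and swap the method. Level after level on the same structures (the saddle point and the minima on both sides, from B3LYP-D3(BJ)/def2-SVP), the barrier in electronic energy above the reactant at its lowest located minimum in the gas phase reads 3.4 kcal/mol at B3LYP-D3(BJ)/def2-SVP, 4.1 kcal/mol at M06-2X/def2-TZVP, 2.3 kcal/mol at PBE0-D3(BJ)/def2-SVP, 2.3 kcal/mol at ωB97X-D/def2-SVP and 1.4 kcal/mol at ωB97M-V/def2-TZVP. Each shift gets its own line, measured from the level that made the geometries. Set against B3LYP-D3(BJ)/def2-SVP, M06-2X/def2-TZVP//B3LYP-D3(BJ)/def2-SVP moves the barrier, counted from the reactant at its lowest located minimum, by 0.7 kcal/mol: the two values count as about the same; both barriers are in electronic energy in the gas phase. Next, set against B3LYP-D3(BJ)/def2-SVP, PBE0-D3(BJ)/def2-SVP//B3LYP-D3(BJ)/def2-SVP lowers the barrier, counted from the reactant at its lowest located minimum, by 1.1 kcal/mol; both barriers are in electronic energy in the gas phase. And once again, set against B3LYP-D3(BJ)/def2-SVP, ωB97X-D/def2-SVP//B3LYP-D3(BJ)/def2-SVP lowers the barrier, counted from the reactant at its lowest located minimum, by 1.1 kcal/mol; both barriers are in electronic energy in the gas phase.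

The last variable is the surrounding medium: two solvents, with two continuum models each. Going from the gas phase to a conductor-like polarizable continuum model of acetonitrile at B3LYP-D3(BJ)/def2-SVP, in electronic energy, moves the barrier, counted from the reactant at its lowest located minimum, by 1.0 kcal/mol: the two values count as about the same. With the second model of that solvent, going from the gas phase to the SMD (solvation model based on density) continuum model of acetonitrile at B3LYP-D3(BJ)/def2-SVP, in electronic energy, moves the barrier, counted from the reactant at its lowest located minimum, by 0.4 kcal/mol: the two values count as about the same. For the other solvent, going from the gas phase to a conductor-like polarizable continuum model of toluene at B3LYP-D3(BJ)/def2-SVP, in electronic energy, moves the barrier, counted from the reactant at its lowest located minimum, by 0.4 kcal/mol: the two values count as about the same. Its second model gives this: going from the gas phase to the SMD (solvation model based on density) continuum model of toluene at B3LYP-D3(BJ)/def2-SVP, in electronic energy, moves the barrier, counted from the reactant at its lowest located minimum, by 0.1 kcal/mol: the two values count as about the same.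

Where does the step lead?

The closure carries a -10.9 kcal/mol reaction energy at B3LYP-D3(BJ)/def2-SVP in the gas phase, in electronic energy, between the minima at the two ends of the path. The step has a -17.8 kcal/mol reaction energy at ωB97M-V/def2-TZVP//B3LYP-D3(BJ)/def2-SVP in the gas phase, in electronic energy, between the minima at the two ends of the path.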